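`Cl[C:5]#[C:8][CH2:2][O:7][CH:4]=[CH2:9]>>Cl[C:5]([CH2:9][CH:4]=[O:7])=[C:8]=[CH2:2]`

`c1coc([C:5]#[C:8][CH2:2][O:7][CH:4]=[CH2:9])c1>>c1coc([C:5]([CH2:9][CH:4]=[O:7])=[C:8]=[CH2:2])c1`

The pair shown is made of two reactions of a single class: each time, from left to right as drawn, a propargyl Claisen-type [3,3]-sigmatropic rearrangement to an allene.

In both the chloro member and the 2-furyl member, one molecule stands on each side of the arrow, and the labelled atoms C9, C4, O7, C2, C8 and C5 are common to the two reactions. On the left-hand side these atoms form an open chain: the ether oxygen O7 links a vinyl group, made up of C4 and C9, to the methylene carbon C2, and C2 is bonded to C8 of the alkyne C8-C5. On the right-hand side stands an allene along C2, C8 and C5; C5 also carries the methylene carbon C9, which is bonded to the aldehyde carbon C4, and O7 is the aldehyde oxygen. The new bond is C9-C5, and O7-C2 is lost. C4-O7 rises to a double bond, as does C2-C8; C9-C4 drops to a single bond, and C8-C5 drops from a triple to a double bond. The one group changed is the substituent on C5: a chlorine atom in the chloro member, a 2-furyl ring joined through a ring carbon in the 2-furyl member. On each side of both reactions it sits directly on C5, an atom whose bonds change: the alkyne end on the left-hand side, the allene end that bears C9 on the right-hand side.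

Both reaction energies are defined alike: the difference between the reactant and the product, each at its lowest located minimum, with the left-hand side subtracted; a difference of 1.0 kcal/mol or less is too close to call; above that, the lower reaction energy is the more negative or less positive one; the level B3LYP-D3(BJ)/def2-SVP and the gas phase are common to the four reaction energies; structures are not part of the comparison: reactants and products are those of B3LYP-D3(BJ)/def2-SVP, and so are the harmonic frequencies; each free energy is that of ideal gases at 1 atm and 298.15 K.

Taken in electronic energy, the reaction energy is -27.7 kcal/mol in the chloro member's case and -22.8 kcal/mol in the 2-furyl member's, so that the chloro member lies 4.9 kcal/mol lower.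

In free energy the chloro member shows a reaction energy of -29.5 kcal/mol, the 2-furyl member one of -23.1 kcal/mol; the two differ by 6.4 kcal/mol, with the chloro member the lower.

Run the 2-furyl member's reaction forwards and the chloro member's backwards, on paper: the energy of that exchange is the 2-furyl member's reaction energy less the chloro member's.

On going from electronic energy to free energy the reaction energy of the chloro member shifts by -1.8 kcal/mol, the one of the 2-furyl member by -0.3 kcal/mol; that takes the difference from +4.9 kcal/mol to +6.4 kcal/mol: a change of 1.5 kcal/mol.

In this class, where 80 pairs of 55 reactions are counted, the median sizes are 1.2 kcal/mol for the shift of a reaction energy and 0.9 kcal/mol for the change of a difference; in eight pairs out of ten the change stays at 1.5 kcal/mol or less; ranking is possible in electronic energy for 70 pairs: in free energy the ranking comes out the same in 68, opposite in none, too close to call in 2; the pairs counted for the class include this pair.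

Given a further pair from this class, take the difference as it stands in electronic energy and use that value in free energy: eight pairs out of ten stay within 1.5 kcal/mol; the ranking is kept in 68 of 70 ranked pairs; one reaction energy alone shifts by 1.2 kcal/mol in the median, more than the 0.9 kcal/mol of a difference but short of double; agreement between the two settings is counted; the accuracy of the harmonic treatment is a separate matter.

This pair: a change of 1.5 kcal/mol in the difference, within the 1.5 kcal/mol that covers eight pairs in ten; in electronic energy as in free energy, the lower reaction energy belongs to the chloro member.

How often such an estimate holds was counted on some computed cases of the class; for further cases it may hold less often.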